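Picture what the forecaster had on the desk: the two drawn molecules, the bonds that change, the method and the question. What was missing? Every number of the calculation. Here are the molecules: partner A is `[N-:3]=[N+:2]=[N:5]c1ccc(C(F)(F)F)cc1`, which bears N2, N3 and N5, and partner B is `[CH2:7]=[CH:9]C(=O)C(F)(F)F`, which bears C7 and C9. In the drawn structures N5 carries the aryl ring and N3 is the free end of the three-nitrogen chain. C7 is the methylene end of the alkene, and C9 bears the trifluoroacetyl group. N5-C7 forms and N3-C9 forms, so a five-membered ring closes in the product `O=C([C@@H]1CN(c2ccc(C(F)(F)F)cc2)N=N1)C(F)(F)F`.

How did the reasoning go from there? The forecaster reasoned that no bond breaks, so the barrier should come from lost conjugation and from bending the chain of nitrogens and pyramidalising the alkene carbons. It expected orbital overlap between the two molecules to offset some of that cost. The forecaster thought that the filled orbital of the nitrogen chain would meet the empty orbital of the enone, and that the trifluoromethyl group on the aryl ring would weaken this interaction. The forecaster judged that the s-trans enone would be both activated and stabilised by its conjugation, so it expected a barrier of the usual kind for such additions.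

And the two new bonds? The forecaster argued that C9 would be the less electrophilic carbon and C7 the electrophilic one. It therefore expected the contact at C7 to be the shorter of the two and the contact at C9 to be the longer. With both contacts still expected to be long, the forecaster concluded that the transition state would be central.

Now turn to the calculation, and start with the geometry. The reacting atoms form a ring of five atoms at the saddle point, with the enone s-trans, and the path has a single stage. Where does the methylene carbon stand? The optimised saddle point has N5-C7 at 2.01 Å at the transition state. On this distance, the forecast of 2.12 Å for N5-C7 was 0.11 Å too long, which counts as a hit. For the other contact the same structure shows N3-C9 at 2.24 Å. The forecast of 2.30 Å for N3-C9 was 0.06 Å too long, which counts as a hit. For scale, the closed ring has N5-C7 at 1.47 Å at the product end of the path and N3-C9 at 1.50 Å.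

How high is the climb? You need a convention before any energy: energies are given in electronic energy at ωB97M-V/def2-TZVP//B3LYP-D3(BJ)/def2-SVP in the gas phase, unless something else is named, and a barrier is counted from the complex of the two partners. One way to take the climb apart starts from the separated molecules: the 20.1 kcal/mol of electronic energy to distort partner A, the 7.5 kcal/mol of electronic energy to distort partner B and the electronic interaction energy of -17.9 kcal/mol between them add up to the barrier of 9.7 kcal/mol in electronic energy above the separated molecules at B3LYP-D3(BJ)/def2-SVP in the gas phase. From the complex, the calculation arrives at a barrier in electronic energy above the complex of the two partners at ωB97M-V/def2-TZVP//B3LYP-D3(BJ)/def2-SVP in the gas phase that comes to 19.2 kcal/mol. As to that height, the blind forecast of 18.0 kcal/mol for the barrier in electronic energy above the complex of the two partners at ωB97M-V/def2-TZVP//B3LYP-D3(BJ)/def2-SVP in the gas phase was 1.2 kcal/mol too low, which counts as a hit. Beyond the saddle point you find a reaction energy in electronic energy between the minima at the two ends of the path at ωB97M-V/def2-TZVP//B3LYP-D3(BJ)/def2-SVP in the gas phase that comes to -21.8 kcal/mol.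

How far have the bonds come at the top? A word on the measure: bond orders are Wiberg bond orders in the IAO basis and charges are IAO charges, at B3LYP-D3(BJ)/def2-SVP. At the methylene end, N5-C7 has made 42% of its change in bond order at the transition state. At the carbon with the trifluoroacetyl group, N3-C9 has made 32% of its change in bond order. The alkene bond itself shows a bond order of 1.46 for C7-C9. Put the two new bonds on one scale: on average the two forming bonds stand at 37% of their change in bond order. Concerning the place of the saddle point along the path, the blind forecast that the transition state would be central does not hold: this is an early transition state.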